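The forecaster's first thought on seeing `c1coc(S[C:5]([O:2][CH2:8][CH:7]=[CH2:3])=[S:4])n1>>c1coc(S[C:5](=[O:2])[S:4][CH2:3][CH:7]=[CH2:8])n1` went to the allyl group. It pictured that group moving from O2 to S4 through a six-membered cycle. As drawn, from left to right, this step is a concerted [3,3] rearrangement of an O-allylic thiono compound to the S-allylic thiolo compound.

What can be read off the drawing needs no calculation. C5 carries O2, a double bond to S4 and a sulfur attached to the five-membered ring. O2 carries the chain of C8, C7 and C3, with its double bond between C7 and C3. S4-C3 forms and O2-C8 breaks. C5-O2 rises to a double bond and S4-C5 drops to a single bond. C8-C7 rises to a double bond and C7-C3 drops to a single bond.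

The drawing leaves the energies and the shape of the saddle point open, and a forecast has to start somewhere. The forecaster reasoned that the driving force should be strong. It reasoned that a carbon-sulfur double bond and a carbon-oxygen single bond would give way to a carbon-oxygen double bond and a carbon-sulfur single bond. It argued that oxygen should form much stronger pi bonds to carbon than sulfur would. The forecaster expected the thio group on C5 to ease the barrier against a simple alkyl compound. Since the step should be strongly exothermic, the forecaster expected an early transition state. It expected O2-C8 to be stretched moderately beyond a normal single bond. The forecaster reasoned that S4-C3 would still be long at that point because of the large covalent radius of sulfur.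

Each of these claims can now be tested, once the terms are fixed: what follows is electronic energy at PBE0-D3(BJ)/def2-TZVP on geometries from B3LYP-D3(BJ)/def2-SVP in the gas phase wherever nothing else is named, with each barrier counted from the reactant at its lowest located minimum. Is the step downhill at all? For the two sides the calculation has a reaction energy of -14.7 kcal/mol in electronic energy between the separate, relaxed molecules of the two sides at PBE0-D3(BJ)/def2-TZVP//B3LYP-D3(BJ)/def2-SVP in the gas phase. How high is the climb, and how much of the answer hangs on the functional and basis set? With the saddle point and the minima on both sides kept as optimised at B3LYP-D3(BJ)/def2-SVP, the barrier in electronic energy above the reactant at its lowest located minimum in the gas phase comes to 21.6 kcal/mol at B3LYP-D3(BJ)/def2-SVP, 20.2 kcal/mol at B3LYP-D3(BJ)/6-31G(d), 20.8 kcal/mol at B3LYP-D3(BJ)/def2-TZVP, 28.4 kcal/mol at M06-2X/def2-TZVP and 24.8 kcal/mol at PBE0-D3(BJ)/def2-TZVP. The blind forecast of 26.0 kcal/mol for the barrier in electronic energy above the reactant at its lowest located minimum at PBE0-D3(BJ)/def2-TZVP//B3LYP-D3(BJ)/def2-SVP in the gas phase lies 1.2 kcal/mol over the calculated value and counts as a hit.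

Does a surrounding medium shift that height? Going from the gas phase to the SMD (solvation model based on density) continuum model of acetonitrile at B3LYP-D3(BJ)/def2-SVP, in electronic energy, lowers the barrier, counted from the reactant at its lowest located minimum, by 1.4 kcal/mol. Going from the gas phase to the SMD (solvation model based on density) continuum model of toluene at B3LYP-D3(BJ)/def2-SVP, in electronic energy, lowers the barrier, counted from the reactant at its lowest located minimum, by 1.1 kcal/mol.

Is the saddle point a true one, with one direction of descent? The optimised structure has a single imaginary frequency of 332i cm-1. What shape do the reacting atoms take there? They form a ring of six atoms in the chair shape, laid out roughly as in the chair form of cyclohexane.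

Which lengths does that ring have on the oxygen side? The path runs from an O2-C8 distance of 1.45 Å at the reactant end of the path to an O2-C8 distance of 1.92 Å at the transition state. The forecast of 1.98 Å for O2-C8 is 0.06 Å longer than the calculated value and counts as a hit. And on the sulfur side? Here the calculation sets an S4-C3 distance of 1.85 Å at the product end of the path beside an S4-C3 distance of 2.73 Å at the transition state. The forecast of 2.55 Å for S4-C3 is 0.18 Å shorter than the calculated value.

Distances alone cannot compare an oxygen end with a sulfur end, and one measure has to be fixed now: by bond order is meant the Wiberg bond order in the IAO basis, by charge the IAO charge, at B3LYP-D3(BJ)/def2-SVP. How far has each bond travelled? The saddle point shows S4-C3 with a bond order of 0.23 at the transition state and O2-C8 with a bond order of 0.41. Around C5 stand C5-O2 with a bond order of 1.45 and S4-C5 with a bond order of 1.45. Along the chain stand C8-C7 with a bond order of 1.32 and C7-C3 with a bond order of 1.63.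

What do these orders come to as progress? S4-C3 has covered 23% of the way to its product bond order, while O2-C8 has covered 53% of the way to its product bond order. And what does the motion across the saddle point involve? Of the stretching of the two forming and breaking bonds in the imaginary mode, O2-C8 makes up 75%. O2-C8 is further along than S4-C3 at the transition state, and along the path the bonds change in one stage. On average the two forming and breaking bonds stand at 38% of their change in bond order at the transition state, with a synchronicity of 0.60 at the transition state. The position of the transition state remains to be settled: the blind forecast that the transition state would be early holds: the transition state is early.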